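I start with what the forecaster could see. It saw the structures, the bonds that change, the level, the medium and the question asked. It saw no number of the calculation. I write the reaction down, because everything has to come from this line: `C[N:2]1[C:6](=[O:5])[C:1](=O)[C:4](Cl)=[C:7]1c1ccc(Cl)cc1>>C/[N:2]=[C:7](\c1ccc(Cl)cc1)[C:4](Cl)=[C:1]=O.[C-:6]#[O+:5]`

The step drawn here, read from left to right, is a loss of carbon monoxide from a pyrrole-2,3-dione to an imidoylketene.

I read the left side. The reactant holds a five-membered ring. N2 carries a methyl group. C6 carries O5 as a carbonyl oxygen. C1 is a second carbonyl carbon, right next to C6. C4 carries a chlorine. C7 carries a chlorophenyl ring.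

Now the right side. Two bonds break: N2-C6 and C6-C1. So C6 leaves the ring with O5, as carbon monoxide. What stays behind is an open chain. In it N2-C7 rises to a double bond, C1-C4 rises to a double bond, and C4-C7 drops to a single bond, while in the carbon monoxide C6-O5 rises to a triple bond. I commit to that reading and go on.

Next, the forecaster's reasoning, step by step. The forecaster reasoned that a link between two carbonyl carbons would be long and weak. It expected C6-C1 to be stretched a long way at the saddle point. The forecaster reasoned that the nitrogen lone pair would strengthen N2-C6 as an amide-type bond. It expected N2-C6 to have only begun lengthening there. The forecaster pictured one bond largely broken and the other partly broken. It concluded that the saddle point would be central. As for the energy, the forecaster reasoned that the step would require heating. It thought that the aryl group on C7 and the chlorine on C4 would stabilise the product and lower the cost somewhat.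

I leave the forecast there and turn to the calculation. The path runs in one stage. The saddle point carries a single imaginary frequency of 201i cm-1.

I take N2-C6 now. The calculation gives an N2-C6 distance of 1.39 Å at the reactant end of the path. Next comes an N2-C6 distance of 2.16 Å at the transition state. The forecast of 1.68 Å for N2-C6 was 0.48 Å too short.

Now C6-C1. The optimised structures show a C6-C1 distance of 1.56 Å at the reactant end of the path. Then comes a C6-C1 distance of 2.31 Å at the transition state. The forecast of 2.10 Å for C6-C1 was 0.21 Å too short.

How far have these two bonds come? By bond order is meant the Wiberg bond order in the IAO basis, by charge the IAO charge, at B3LYP-D3(BJ)/def2-SVP. The computed values are a bond order of 0.27 for N2-C6 at the transition state and a bond order of 0.21 for C6-C1. Along the chain I read a bond order of 1.70 for N2-C7, a bond order of 1.49 for C1-C4 and a bond order of 1.11 for C4-C7. N2-C6 has made 78% of its change in bond order. C6-C1 has made 76% of its change in bond order. On average the two breaking bonds stand at 77% of their change in bond order. The blind forecast that the transition state would be central does not hold: the saddle point is late.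

The energy is the last question. The level is ωB97M-V/def2-TZVP//B3LYP-D3(BJ)/def2-SVP in the gas phase and the energies are given in electronic energy, unless something else is named; a barrier is counted from the minimum at the reactant end of the path. The whole step comes with a reaction energy of 34.0 kcal/mol in electronic energy between the minima at the two ends of the path at ωB97M-V/def2-TZVP//B3LYP-D3(BJ)/def2-SVP in the gas phase. A continuum medium enters as well. Going from the gas phase to a conductor-like polarizable continuum model of toluene at B3LYP-D3(BJ)/def2-SVP, in electronic energy, raises the barrier, counted from the reactant at its lowest located minimum, by 2.9 kcal/mol. Going from the gas phase to a conductor-like polarizable continuum model of acetonitrile at B3LYP-D3(BJ)/def2-SVP, in electronic energy, raises the barrier, counted from the reactant at its lowest located minimum, by 5.4 kcal/mol. How high is the climb itself? Keeping the structures of the saddle point and of the minima on both sides as B3LYP-D3(BJ)/def2-SVP gave them, the barrier in electronic energy above the minimum at the reactant end of the path in the gas phase is 50.6 kcal/mol at B3LYP-D3(BJ)/def2-SVP, 48.2 kcal/mol at B3LYP-D3(BJ)/6-31G(d), 50.3 kcal/mol at M06-2X/6-31G(d), 56.4 kcal/mol at ωB97X-D/def2-SVP and 47.5 kcal/mol at ωB97M-V/def2-TZVP. The blind forecast of 33.0 kcal/mol for the barrier in electronic energy above the minimum at the reactant end of the path at ωB97M-V/def2-TZVP//B3LYP-D3(BJ)/def2-SVP in the gas phase was 14.5 kcal/mol too low.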